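`CC(=O)OC[C:1]1=[CH:3][C@H:7](C)[S:5](=O)(=O)[CH2:4]1>>CC(=O)OC[C:1](/[CH:3]=[CH:7]/C)=[CH2:4].O=[S:5]=O`

`C[C@@H:7]1[CH:3]=[C:1](Oc2ccccc2)[CH2:4][S:5]1(=O)=O>>C/[CH:7]=[CH:3]/[C:1](Oc1ccccc1)=[CH2:4].O=[S:5]=O`

The pair shown is made of two reactions of a single class: from left to right as drawn, a cheletropic loss of sulfur dioxide from a 3-sulfolene to a diene each time.

The acetoxymethyl member and the phenoxy member start from the same five-membered ring with one sulfur atom in it. Going round that ring on the left-hand side, the atoms are C1, C3, C7, S5 and C4; S5 carries two oxygens, a double bond joins C1 and C3, and a methyl group stands on C7. The right-hand side of each reaction holds two molecules: sulfur dioxide, made of S5 and its two oxygens, and an open-chain diene whose backbone runs C4, C1, C3, C7.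

The bond changes are the same in both members. C7-S5 breaks and C4-S5 breaks, and the ring is gone. C7-C3 rises to a double bond, C1-C4 rises to a double bond, and C3-C1 drops to a single bond.

The one group that is changed stands on C1. In the acetoxymethyl member, C1 carries a methylene carbon, joined through an oxygen to an acetyl group. In the phenoxy member, C1 carries an oxygen joined to a benzene ring. On both sides of each reaction the group sits directly on C1, an atom whose bonds to C3 and C4 change. C4, one end of a broken bond, is bonded to C1; C7, the other such end, is bonded to C3.

The four reaction energies are electronic energies, computed at B3LYP-D3(BJ)/def2-SVP; two reaction energies within 1.0 kcal/mol of each other are too close to call; otherwise the more negative one is named as the lower; both reaction energies are defined alike: the difference between the separate, relaxed molecules of the two sides, with the left-hand side subtracted; the same structures, those optimised in the gas phase, are used in both media.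

The reaction energies in the gas phase are 8.8 kcal/mol (the acetoxymethyl member) and 7.7 kcal/mol (the phenoxy member): the phenoxy member is lower in reaction energy by 1.1 kcal/mol.

Taken in a conductor-like polarizable continuum model of toluene, the reaction energy is 10.6 kcal/mol in the acetoxymethyl member's case and 8.8 kcal/mol in the phenoxy member's; the phenoxy member's reaction energy is the lower of the two, by 1.8 kcal/mol.

Subtracting the acetoxymethyl member's reaction energy from the phenoxy member's gives the energy of a formal exchange: the phenoxy member's reaction forwards, the acetoxymethyl member's backwards.

The step from the gas phase to the conductor-like model of toluene changes the reaction energy of the acetoxymethyl member by +1.8 kcal/mol and that of the phenoxy member by +1.1 kcal/mol; with its sign, the difference is -1.1 kcal/mol before and -1.8 kcal/mol after the change, 0.7 kcal/mol apart.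

Within the class (365 counted pairs from 285 reactions), by size, reaction energies shift by 1.7 kcal/mol in the median and differences change by 0.2 kcal/mol; eight in ten differences change by no more than 0.5 kcal/mol; of 269 pairs with a lower member in the gas phase, that member is still the lower in the conductor-like model of toluene in 262, the other one in none, and the call is too close in 7; that count includes this pair.

For a pair of the class that was not counted, take the difference as it stands in the gas phase and use that value in the conductor-like model of toluene: eight pairs out of ten stay within 0.5 kcal/mol; of the 269 ranked pairs the ranking survives in 262; single reaction energies are shifted at least twice as much, 1.7 kcal/mol against 0.2 kcal/mol in the median; agreement between the two settings is counted; the accuracy of the continuum model is a separate matter.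

This pair's own difference changes by 0.7 kcal/mol between the two settings, outside the rule's 0.5 kcal/mol; and the phenoxy member keeps the lower reaction energy from the gas phase to the conductor-like model of toluene.

How often such an estimate holds was counted on some computed cases of the class; for further cases it may hold less often.

On the same geometries the more reliable ωB97M-V/def2-TZVP gives gas-phase reaction energies of +17.7 kcal/mol for the acetoxymethyl member and +15.6 kcal/mol for the phenoxy member.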